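Notes to self on the aminovinyl azirine fork. Start with what is drawn. The common starting structure is `C/C(=C\N)[CH:4]1[N:5]=[CH:2]1`: a three-membered ring made of C4, N5 and C2, with a double bond drawn between N5 and C2. C2 carries only a hydrogen. C4 is the saturated ring carbon, and it bears the side chain: an alkene carbon with a methyl group on it, doubly bonded to a carbon that bears the amino group. In the labelling of path 1, `C/[C:8](=[CH:6]\N)[CH:4]1[N:5]=[CH:2]1`, the methyl-bearing alkene carbon is C8 and the amino-bearing one is C6.

Now the fork. On path 2, `C/C(=C\N)[CH:4]1[N:5]=[CH:2]1>>C/C(=C\N)[CH:4]=[N+:5]=[CH-:2]`, the ring bond C4-C2 breaks and that is the only bond made or lost. The product is the open chain `[CH-:2]=[N+:5]=[CH:4]/C(C)=C/N`, drawn with a positive formal charge on N5 and a negative one on C2; the side chain is drawn unchanged. On path 1, `C/[C:8](=[CH:6]\N)[CH:4]1[N:5]=[CH:2]1>>C[C:8]12[CH:2]([N:5]=[CH:4]1)[CH:6]2N`, C2-C4 breaks as well. In the same step C2-C8 forms and C2-C6 forms. C8-C6 drops to a single bond, C2-N5 drops to a single bond, and C4-N5 rises to a double bond. The product `CC12C=NC1C2N` is bicyclic: a three-membered all-carbon ring shares one edge with a four-membered ring that holds the nitrogen.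

What would one say from the drawings alone? The forecaster reasoned that path 2 is a plain ring opening with only a stretched ring to reorganise. It thought that the growing conjugation over the three former ring atoms would extend into the aminovinyl group and help. For path 1 the forecaster argued that one carbon would have to build two new bonds while still partly tied into its old ring. It expected the side chain to twist out of conjugation on the way, and it expected the doubly small-ringed product to weigh on the saddle point too. The forecaster also thought that the amino group would work against bonding of a carbanion-like carbon to its neighbour. The forecaster expected that path 2 would have the clearly lower barrier.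

Convention for all energies below: the level is ωB97M-V/def2-TZVP//B3LYP-D3(BJ)/def2-SVP in the gas phase and the energies are given in electronic energy, unless something else is named; a barrier is counted from the minimum at the reactant end of the path. On which barrier is which, the blind forecast that path 2 would have the lower barrier holds: the barrier in electronic energy above the minimum at the reactant end of the path at ωB97M-V/def2-TZVP//B3LYP-D3(BJ)/def2-SVP in the gas phase on path 2, 47.5 kcal/mol, is lower than that on path 1, 56.0 kcal/mol. For the size of the separation, the blind forecast of 10.0 kcal/mol for the gap by which path 2 would lie below the other, both barriers taken in electronic energy above the minimum at the reactant end of the path at ωB97M-V/def2-TZVP//B3LYP-D3(BJ)/def2-SVP in the gas phase, came out 1.5 kcal/mol too large, which counts as a hit.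

The difference itself, for the record: the barrier in electronic energy above the minimum at the reactant end of the path at ωB97M-V/def2-TZVP//B3LYP-D3(BJ)/def2-SVP in the gas phase of path 2 lies 8.5 kcal/mol below that of path 1. The ranking in the calculation is that path 2 is favoured over path 1, of the paths computed.

Next question: do the two product sides differ in energy? In the calculation, the reaction energy in electronic energy between the minima at the two ends of the path at ωB97M-V/def2-TZVP//B3LYP-D3(BJ)/def2-SVP in the gas phase on path 1, 7.4 kcal/mol, and that on path 2, 7.6 kcal/mol, are about the same.

Then the saddle points themselves. Definitions for this part: the charges are IAO charges and the bond orders are of Wiberg's kind, in the IAO basis, at B3LYP-D3(BJ)/def2-SVP. Path 2 has one breaking bond to follow, and C4-C2 has made 70% of its change in bond order at the transition state of path 2. Accordingly labelled, the transition state of path 2 is late. The two carbons that separate there show a charge of -0.16 e on C2 at the transition state of path 2 and a charge of 0.02 e on C4.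

Path 1 has three bonds to follow. For the new bond to the amino-bearing carbon, C2-C6 has made 57% of its change in bond order at the transition state of path 1. For the other new bond, C2-C8 has made 22% of its change in bond order, and at the transition state of path 1, C2-C8 is less advanced than C2-C6. For the ring bond, C2-C4 has made 30% of its change in bond order at the transition state of path 1, and at the transition state of path 1, C2-C4 is less advanced than C2-C6. Overall the transition state of path 1 is early. The moving carbon carries a charge of 0.03 e on C2 at the transition state of path 1, and its two new partners carry a charge of 0.08 e on C8 and a charge of -0.09 e on C6.

A check at the level of the geometries, to set beside the barriers above. Path 2 has a barrier of 43.6 kcal/mol in electronic energy above the minimum at the reactant end of the path at B3LYP-D3(BJ)/def2-SVP in the gas phase on path 2. Path 1 has a barrier of 58.3 kcal/mol in electronic energy above the minimum at the reactant end of the path at B3LYP-D3(BJ)/def2-SVP in the gas phase on path 1.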